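Let us start with what sits on the reacting atoms in `[F:1][C:4][F:6].CC[C:8]#[C:3]c1cccc(F)c1>>CC[C:8]1=[C:3](c2cccc(F)c2)[C@:4]1([F:1])[F:6]`. Two fluorines, F1 and F6, sit on C4, and that is all C4 carries. The alkyne carbons are C8 and C3. C3 bears the aryl ring, with its fluorine in the meta position, and C8 bears an ethyl group. The bonds that must form are C4-C8 and C4-C3, both at the same carbon, C4. C8-C3 is drawn triple on the left and double on the right. As drawn, from left to right, this step is an addition of a singlet carbene to an alkyne (a cyclopropene forms).

What would we guess from these structures alone? One would expect C4 to lean in with its empty p orbital toward the pi cloud of the alkyne. The forecaster mistakenly thought that this interaction should concentrate on the alkyne carbon that could better carry positive character, whereas an electrophile normally bonds to the other carbon and leaves the charge where it is better carried. The forecaster reasoned that the aryl ring on C3 could spread such charge, and it expected C4-C3 to shorten ahead of C4-C8. The forecaster thought the fluorine lone pairs would feed the empty orbital and tame the carbene. The forecaster argued that an alkyne would hold its pi electrons tightly. To the forecaster, both points would push the barrier up. The forecaster reasoned that forming two sigma bonds would pull the saddle toward the reactant side, so the transition state should be early. The forecaster expected one saddle with no intermediate, so the path should run in one stage.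

Now we turn to the calculation and walk along the path. The level is B3LYP-D3(BJ)/def2-SVP in the gas phase and the energies are given in electronic energy, unless something else is named; a barrier is counted from the complex of the two partners. Bond orders are Wiberg bond orders in the IAO basis.

We begin by watching C4-C8 and C4-C3. 3% into the stretch of the path in which the bonds change, the electronic energy at B3LYP-D3(BJ)/def2-SVP in the gas phase stands at 1.7 kcal/mol above the complex of the two partners; C4-C8 is 2.50 Å long (bond order 0.09), C4-C3 is 2.72 Å long (0.08).

Where does the transition state lie? The transition state comes at 29% of the stretch of the path in which the bonds change. Concerning how far the bonds have come there, the blind forecast that the transition state would be early holds: judged by how far the bond changes have come at the transition state, 27% on average (under 40% early, over 60% late), the transition state is early; the per cent of the stretch says where it lies on the way, which is another measure.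

How high is the saddle? With the energies taken on the same geometries, we get a barrier of 9.0 kcal/mol in electronic energy above the complex of the two partners at ωB97M-V/def2-TZVP//B3LYP-D3(BJ)/def2-SVP in the gas phase. Beside it stands a barrier of 4.6 kcal/mol in electronic energy above the complex of the two partners at B3LYP-D3(BJ)/def2-SVP in the gas phase. The blind forecast of 14.0 kcal/mol for the barrier in electronic energy above the complex of the two partners at B3LYP-D3(BJ)/def2-SVP in the gas phase was 9.4 kcal/mol too high.

Do C4-C8 and C4-C3 change together or one after the other? The blind forecast that C4-C3 would change before C4-C8 along the path does not hold: along the path C4-C8 changes before C4-C3. Putting places on the two bonds, C4-C8 is half changed at 38% of the stretch of the path in which the bonds change. Likewise, C4-C3 is half changed at 60% of that stretch. On the shape of the path, the blind forecast that the path would run in one stage holds: along the path the bonds change in one stage.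

We keep walking and look once again at C4-C8 and C4-C3. 98% into the stretch of the path in which the bonds change, the electronic energy at B3LYP-D3(BJ)/def2-SVP in the gas phase stands at 31.8 kcal/mol below the complex of the two partners; C4-C8 is 1.42 Å long (bond order 1.03), C4-C3 is 1.56 Å long (0.87). The point at 98% of that stretch is not the path's end: its energy stands 19.4 kcal/mol above the minimum at the product end of the path. The step carries a -51.2 kcal/mol reaction energy in electronic energy between the minima at the two ends of the path at B3LYP-D3(BJ)/def2-SVP in the gas phase.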